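Which bonds have to be made and broken in this step, `CC(C)[C:4]([CH:7]=[CH2:6])=[O:2].C1[CH:5]=[CH:3]1>>CC(C)[C:4]1=[CH:7][CH2:6][C@H:5]2C[C@H:3]2[O:2]1`? The step drawn here, read from left to right, is a hetero-Diels-Alder reaction of a heterodiene with an alkene. You have two bonds to form, C6-C5 and O2-C3, and none breaks outright; everything else is a change of bond order.

What are the two molecules? The heterodiene `CC(C)[C:4]([CH:7]=[CH2:6])=[O:2]` is isopropyl vinyl ketone: O2 is doubly bonded to C4, C4 carries the isopropyl group and is joined to C7, and C7 is doubly bonded to the terminal methylene carbon C6. Its partner, the alkene `C1[CH:5]=[CH:3]1`, is cyclopropene: C5 and C3 are the two doubly bonded ring carbons, each with one hydrogen, and the third ring atom is an unlabelled methylene.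

Now follow the four atoms of the heterodiene from end to end, as you read the drawing. C6 is the carbon end, and it bonds to C5. O2 is the oxygen end, and it bonds to C3. What becomes of the double bonds? C6-C7 drops to a single bond, C4-O2 drops to a single bond, and C7-C4 rises to a double bond. In the alkene, C5-C3 drops to a single bond. At the saddle point the reacting atoms form a ring of six atoms, and the transition state is endo.

What is new in the product `CC(C)[C:4]1=[CH:7][CH2:6][C@H:5]2C[C@H:3]2[O:2]1`? You now have a six-membered ring containing O2, fused to the three-membered ring along C5-C3. C3 bears the ring oxygen, C5 bears C6, and both are stereocentres.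

Geometries from B3LYP-D3(BJ)/def2-SVP; on them electronic energies in the gas phase, barriers from the separated molecules. 0.0 kcal/mol: by so much this step's barrier moves from M06-2X/def2-TZVP, 11.4 kcal/mol, to ωB97M-V/def2-TZVP, 11.4 kcal/mol. The 153 steps of its class computed alike show +0.4 kcal/mol in the median for that change, eight of ten between 0.0 kcal/mol and +0.8 kcal/mol: this step lies at the lower edge of that span. Between M06-2X/def2-TZVP and ωB97M-V/def2-TZVP the class's median move is small, +0.4 kcal/mol: on a next step of this class computed alike it is the allowance that counts: 0.4 kcal/mol around the barrier at M06-2X/def2-TZVP with the median added, as in eight of ten or more of these steps. For this step the sum is 11.8 kcal/mol and the barrier at ωB97M-V/def2-TZVP 11.4 kcal/mol: 0.4 kcal/mol apart, within the allowance.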